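`[CH2:7]=[NH+:3][CH2-:5].COC(=O)O[CH:6]=[C:1](C)C`

The alkene carbon C6 carries one hydrogen and, through an oxygen atom, the methoxycarbonyloxy group, while its doubly bonded neighbour C1 carries two methyl groups. In the other partner three heavy atoms stand in a row: the methylene end C7, doubly bonded to the positively charged N3, which also bears a hydrogen, and the methylene end C5, singly bonded to N3 and carrying the formal negative charge. The step is drawn as `[CH2:7]=[NH+:3][CH2-:5].COC(=O)O[CH:6]=[C:1](C)C>>COC(=O)O[C@@H:6]1[CH2:7][NH:3][CH2:5][C:1]1(C)C`. The step drawn here, read from left to right, is a 1,3-dipolar cycloaddition of an azomethine ylide to an alkene.

Comparing the two sides, two bonds form: C7-C6 and C5-C1. The ring of the drawn product holds five atoms: C6, C7, N3, C5 and C1. C7-N3 drops to a single bond, and C6-C1 drops to a single bond. The methoxycarbonyloxy group stays on C6, and the two methyl groups stay on C1, which becomes a quaternary ring carbon. N3 keeps its hydrogen and is neutral in the product, where C7 and C5 are plain methylene groups of the ring. The path followed runs through the endo transition state, with the methoxycarbonyloxy group as the reference group on the alkene, and the reacting atoms there form a ring of five atoms. Three things are open: the place of the transition state on the path, its height, and the order in which C7-C6 and C5-C1 change.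

Unless the sentence names something else, read every energy as electronic energy at B3LYP-D3(BJ)/def2-SVP in the gas phase and every barrier as measured from the complex of the two partners. The bond orders are of Wiberg's kind, in the IAO basis. The atoms to look at on the path are C7 and C6 on one side and C5 and C1 on the other. As computed, 26% into the stretch of the path in which the bonds change, the electronic energy at B3LYP-D3(BJ)/def2-SVP in the gas phase stands at 10.5 kcal/mol above the complex of the two partners; C7-C6 is 2.62 Å long (bond order 0.14), C5-C1 is 2.65 Å long (0.14).

Where does the transition state lie? On the computed path, 37% of the stretch of the path in which the bonds change lies before the transition state. How high does that saddle point stand? The calculation gives a barrier of 11.2 kcal/mol in electronic energy above the complex of the two partners at B3LYP-D3(BJ)/def2-SVP in the gas phase, with a barrier of 13.4 kcal/mol in electronic energy above the complex of the two partners at ωB97M-V/def2-TZVP//B3LYP-D3(BJ)/def2-SVP in the gas phase beside it. How far have the two forming bonds come there? Early or late is judged here by the bond orders: on average the two forming bonds have come 24% of their way at the transition state (early under 40%, late over 60%), which makes it early; the place on the way, in per cent of the stretch, is a second measure.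

The bonds to look at next are again C7-C6 and C5-C1. In the calculation, 51% into the stretch of the path in which the bonds change, the electronic energy at B3LYP-D3(BJ)/def2-SVP in the gas phase stands at 9.0 kcal/mol above the complex of the two partners; C7-C6 is 2.31 Å long (bond order 0.41), C5-C1 is 2.34 Å long (0.40). From the point at 51% of that stretch the energy has 61.0 kcal/mol yet to fall to the minimum at the product end of the path. The computed step has a reaction energy of -52.0 kcal/mol in electronic energy between the minima at the two ends of the path at B3LYP-D3(BJ)/def2-SVP in the gas phase.

Do C7-C6 and C5-C1 change together or one after the other? Along the path C7-C6 and C5-C1 change together. In numbers, C7-C6 reaches half of its change at 55% of the stretch of the path in which the bonds change, and C5-C1 reaches half of its change at 56% of that stretch. With the geometries unchanged, a better level, ωB97M-V/def2-TZVP, gives this step a reaction energy of -61.0 kcal/mol.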